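`O=c1o[cH:7][cH:6][cH:4][cH:2]1.COC(OC)[CH:5]=[CH2:8]>>COC(OC)[C@H:5]1[C@@H:2]2C(=O)O[C@@H:7]([CH:6]=[CH:4]2)[CH2:8]1`

`O=c1o[cH:7][cH:6][cH:4][cH:2]1.Cc1ccc([CH:5]=[CH2:8])cc1>>Cc1ccc([C@H:5]2[C@@H:2]3C(=O)O[C@@H:7]([CH:6]=[CH:4]3)[CH2:8]2)cc1`

The pair shown is made of two reactions of a single class: from left to right as drawn, a Diels-Alder reaction of a 2-pyrone with an alkene each time.

Same in both reactions: the pyrone on the left-hand side, its ring running from the carbonyl carbon through C2, C4, C6 and C7 to the ring oxygen, with double bonds at C2-C4 and C6-C7. Its partner on the left-hand side is an alkene with a double bond at C5-C8, and C8 is a methylene end. The right-hand side of each reaction is one molecule, a bicyclic lactone. Its new ring has six carbons, and the ester group of the former pyrone bridges that ring.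

Two bonds form in both reactions: C2-C5 and C7-C8. No bond breaks as drawn. C4-C6 rises to a double bond. C2-C4 drops to a single bond, C6-C7 drops to a single bond, and C5-C8 drops to a single bond.

The one changed group is the substituent on C5: a dimethoxymethyl group in the dimethoxymethyl member, a 4-methylphenyl group in the 4-methylphenyl member. On the left-hand side it sits on the alkene carbon C5, directly on an atom whose bonds change. On the right-hand side it sits on that same atom, now a ring carbon bonded to C2 and C8.

Structures are not part of the comparison: reactants and products are those optimised at B3LYP-D3(BJ)/def2-SVP for both levels; a difference of 1.0 kcal/mol or less is too close to call; above that, the lower reaction energy is the more negative or less positive one; for both members the reaction energy is taken between the separate, relaxed molecules of the two sides, right-hand side less left-hand side; neither the kind of energy nor the medium changes: each number is an electronic reaction energy in the gas phase.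

The dimethoxymethyl member's reaction energy at B3LYP/def2-SVP amounts to -18.4 kcal/mol, the 4-methylphenyl member's to -13.6 kcal/mol: the dimethoxymethyl member is lower in reaction energy by 4.8 kcal/mol.

At B3LYP-D3(BJ)/def2-SVP, -27.3 kcal/mol is computed as the reaction energy of the dimethoxymethyl member, -23.3 kcal/mol as that of the 4-methylphenyl member; the difference comes to 4.0 kcal/mol, and the lower value belongs to the dimethoxymethyl member.

The difference, the 4-methylphenyl member's reaction energy less the dimethoxymethyl member's, is itself a reaction energy: that of a formal exchange, the 4-methylphenyl member's reaction run forwards and the dimethoxymethyl member's run backwards.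

The step from B3LYP/def2-SVP to B3LYP-D3(BJ)/def2-SVP changes the reaction energy of the dimethoxymethyl member by -8.9 kcal/mol and that of the 4-methylphenyl member by -9.7 kcal/mol; the difference reads +4.8 kcal/mol at B3LYP/def2-SVP and +4.0 kcal/mol at B3LYP-D3(BJ)/def2-SVP and so changes by 0.8 kcal/mol.

From 125 reactions of this class 178 pairs were formed and counted: by size, reaction energies shift by 9.7 kcal/mol in the median and differences change by 0.7 kcal/mol; eight in ten differences change by no more than 1.2 kcal/mol; for the 131 pairs that can be ranked at B3LYP/def2-SVP, the ranking at B3LYP-D3(BJ)/def2-SVP is the same in 112, reversed in none and too close to call in 19; that count includes this pair.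

For one more pair from the class, no correction is applied: the difference at B3LYP/def2-SVP is taken over at B3LYP-D3(BJ)/def2-SVP, and eight times out of ten that misses by 1.2 kcal/mol or less; the ranking is kept in 112 of 131 ranked pairs; the 0.7 kcal/mol of a difference compares with 9.7 kcal/mol for a reaction energy on its own: at least double; what is measured is the change of level, not the error of either level.

This pair's own difference changes by 0.8 kcal/mol between the two settings, within the rule's 1.2 kcal/mol; the ranking is the same both times: the dimethoxymethyl member lies lower at B3LYP/def2-SVP and at B3LYP-D3(BJ)/def2-SVP.

How often such an estimate holds was counted on some computed cases of the class; for further cases it may hold less often.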